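How high is the barrier for this rhodium step? Here is the drawing: `[Rh+2:5]<-1<-2<-3<-4(<-[cH]5[cH-]1[cH]2[cH]4[cH]53)([O:1]C(C)=[O:4])<-[n:6]1c(SC2CCCC2)nc(O)c(C)c1-c1[cH:3]cccc1>>[Rh+2:5]<-1<-2<-3<-4<-5(<-[cH-]6[cH]1[cH]4[cH]3[cH]26)([c:3]1c(cccc1)-c1c(C)c(O)nc([n:6]51)SC1CCCC1)<-[O:1]=C(C)[OH:4]`

What happens here is a carbon-hydrogen cleavage at rhodium in which a bound carboxylate takes the hydrogen. Arrows mark ligand atoms that lend electrons to the metal, and arrows from neighbouring carbons stand together for one side-on hold. The geometries and energies are those of OrbMol v2 (a neural network potential). The ligands of Rh5 at the start include cyclopentadienyl and acetate. The acetate sits on Rh5 through O1, leaving O4 free, and N6 of the pyrimidine ring sits on the metal too. The drawing omits it, but at the start C3 is in contact with Rh5. As drawn, Rh5-C3 and H3-O4 form, and C3-H3 breaks. Opening the carboxylate chelate comes before this step and is not in the barrier.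

Working blind, with the structures, the kind of step and a remark on the starting form and no number, the forecaster took the metal for a cationic rhodium centre with a bare cyclopentadienyl ring, and it saw O4 pointing toward H3. It reasoned that the costly moves, opening the chelate and bringing the arene up to the metal, were already paid for, which left a pre-organised six-membered proton shuttle and a barrier well under what a chelated acetate would demand. The positive charge, it thought, made the metal electrophilic and helped polarise C3-H3, and the unsubstituted ring, donating less than a permethylated one, helped a little more. Against that it counted the methyl beside the aryl link, which twisted the aryl ring and strained the five-membered metallacycle, and it nudged its barrier up modestly. For the product it weighed a strong rhodium-aryl bond and a neutral acetic acid held through its carbonyl oxygen O1 against the loss of the rhodium-acetate ion pair, and it judged the step mildly downhill, with the strained start relieved. It pictured the saddle point as fairly central and slightly early in proton transfer, with the bond from Rh5 to C3 a little longer than its final length and C3-H3 well stretched.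

Now the calculation. The whole is a singly charged cation, computed without a counterion. OrbMol v2 was fitted to ωB97M-V/def2-TZVPD; a small network trained at that level on similar steps corrected its electronic energies. Zero-point energy is left out of the electronic energies, and a hydrogen moves in this step. The measure is gas-phase electronic energy, from the starting minimum. The path passes a saddle point 7.5 kcal/mol above the start and needs 19.0 kcal/mol for the reverse step. A single starting conformer stands behind the barrier. On the barrier the forecaster said 8.0 kcal/mol, which is 0.5 kcal/mol too high. The second minimum sits 11.5 kcal/mol below the first. For the end minus the start the forecast came to -4.0 kcal/mol, 7.5 kcal/mol too high.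

On to the geometry. Rh5-C3 is 2.52 Å in the reactant form, 2.20 Å in the transition structure and 2.01 Å in the product form. On Rh5-C3 in the transition structure the forecaster named 2.18 Å, which is 0.02 Å too short. In the reactant form C3-H3 is 1.09 Å, at the transition state 1.30 Å. The guess for C3-H3 at the saddle point, 1.33 Å, turned out 0.03 Å too long. H3-O4 moves from 1.36 Å in the transition structure to 0.98 Å in the product form. The angle C3-H3-O4 measures 167° at the saddle point. Rh5-O1 goes from 2.02 Å in the reactant form to 2.07 Å at the transition state and to 2.14 Å in the product form. At the saddle point Rh5-N6 stands at 2.10 Å; it is 2.09 Å in the reactant form and 2.09 Å in the product form. At the transition state the angle N6-Rh5-C3 is 77°, in the product form 78°.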